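Let us start with what the forecaster can see and what it cannot. It sees the reactant `C[C@@H]1O[C@@H]1C`, the product `C[C-]=[O+]CC`, and the list of bonds that change. It sees no energy, no length, no bond order.

We put the labelled reaction on the board: `C[C@@H:3]1[O:6][C@@H:2]1C>>C[C-:3]=[O+:6][CH2:2]C`. The reactant is a three-membered ring of C3, O6 and C2, with a methyl group on each carbon. C3 carries H3. In the product the ring is open. C3-C2 breaks, C3-H3 breaks and C2-H3 forms, so the hydrogen crosses from one ring carbon to the other. C3 ends up with only two neighbours, its methyl group and O6, and C2 becomes the inner carbon of an ethyl group on oxygen. No charge is drawn in the reactant; the product is drawn with a formal minus on C3 and a formal plus on O6.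

Now the forecaster's reasoning. The forecaster reasoned that opening the small ring would give some energy back, but that this would be outweighed by the cost of turning a saturated carbon into a divalent one. It thought of the step backwards as well, as the divalent carbon inserting into the neighbouring bond to hydrogen and closing the ring, and it expected that reverse climb to add to the energy difference between the two ends. From the two contributions the forecaster inferred its forward barrier. The forecaster argued that a step costing so much energy should have a transition state looking like the product. It therefore expected C3-C2 to be stretched a long way at that point, and it expected H3 to be clearly detached from C3 and moving toward C2.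

We turn to the geometry. For the hydrogen, the optimised structures have C3-H3 at 1.10 Å at the reactant end of the path and then C3-H3 at 1.42 Å at the transition state. The forecast of 1.40 Å for C3-H3 was 0.02 Å too short, which counts as a hit. On the other side of the bridge, C2-H3 at the transition state, 1.24 Å, is shorter than C3-H3, 1.42 Å.

Next the ring bond. The computed path starts with C3-C2 at 1.48 Å at the reactant end of the path and reaches C3-C2 at 1.87 Å at the transition state. On this distance, the forecast of 2.15 Å for C3-C2 was 0.28 Å too long.

How far have the bonds come? A word on definitions: the bond orders are of Wiberg's kind, in the IAO basis and the charges are IAO charges, at B3LYP-D3(BJ)/def2-SVP. At the saddle point we find a C3-H3 bond order of 0.35 at the transition state, beside a C2-H3 bond order of 0.54 and a C3-C2 bond order of 0.44. Between the two bonds to hydrogen, at the transition state, C3-H3 and C2-H3 are about equally far along. Over all of them, the three forming and breaking bonds have made 59% of their change in bond order on average at the transition state. As for where the saddle point lies, the blind forecast that the transition state would be late does not hold: this is a central transition state.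

That leaves the energy. The convention for it: barriers are counted from the minimum at the reactant end of the path; unless something else is named they are given in electronic energy, in the gas phase, at ωB97M-V/def2-TZVP//B3LYP-D3(BJ)/def2-SVP. Between reactant and product the calculation gives a reaction energy of 36.4 kcal/mol in electronic energy between the minima at the two ends of the path at ωB97M-V/def2-TZVP//B3LYP-D3(BJ)/def2-SVP in the gas phase. The climb itself comes out as a 78.0 kcal/mol barrier in electronic energy above the minimum at the reactant end of the path at ωB97M-V/def2-TZVP//B3LYP-D3(BJ)/def2-SVP in the gas phase. The blind forecast of 65.0 kcal/mol for the barrier in electronic energy above the minimum at the reactant end of the path at ωB97M-V/def2-TZVP//B3LYP-D3(BJ)/def2-SVP in the gas phase was 13.0 kcal/mol too low.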